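Start with what the drawings settle. In `COC(=O)C[C:8]#[N+:6][S-:4]` and `CCC[C:8]#[N+:6][S-:4]` a carbon-nitrogen-sulfur unit, made of C8, N6 and S4, meets the terminal alkyne of `[CH:7]#[C:9]c1ccncc1`. In that partner C9 bears the pyridyl ring and C7 bears a hydrogen. Two bonds form, C8-C9 and S4-C7. Each product has a five-membered ring with a pyridyl group on it. What varies is the group on C8, an atom that gains a bond: a (methoxycarbonyl)methyl group in one member, a propyl group in the other. Each group is joined to C8 by a methylene carbon, and the ester function stands beyond that carbon. The alkyne partner is the same in both members. The first thing to ask, then, is whether a change standing one carbon off the reacting atom reaches the barrier at all.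

The forecaster reasoned that neither chain would conjugate with the dipole through the saturated methylene carbon. It expected the ester group to pull electrons inductively and make the dipole slightly less reactive toward the alkyne. It also expected a weak contact between the ester group and the pyridyl ring to give a small stabilization. The forecaster concluded that these two small effects should nearly cancel and leave the two barriers about the same. It also guessed a value for the gap between them.

The level is ωB97M-V/def2-TZVP//B3LYP-D3(BJ)/def2-SVP in the gas phase and the energies are given in electronic energy, unless something else is named; a barrier is counted from the separated molecules. The blind forecast that the two barriers would come out about the same does not hold: the barrier in electronic energy above the separated molecules at ωB97M-V/def2-TZVP//B3LYP-D3(BJ)/def2-SVP in the gas phase for the propyl member, 8.4 kcal/mol, is higher than that for the (methoxycarbonyl)methyl member, 6.5 kcal/mol. As for the size of the gap, the blind forecast of 0.5 kcal/mol for the gap between the two barriers in electronic energy above the separated molecules at ωB97M-V/def2-TZVP//B3LYP-D3(BJ)/def2-SVP in the gas phase came out 1.4 kcal/mol too small.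

How far apart do the two members stand, read from one to the other? The barrier in electronic energy above the separated molecules at ωB97M-V/def2-TZVP//B3LYP-D3(BJ)/def2-SVP in the gas phase of the propyl member lies 1.9 kcal/mol above that of the (methoxycarbonyl)methyl member.

That number alone leaves the saddle points unexamined. The varied group stands on C8, and the bond to ask about is C8-C9; then comes S4-C7. Bond orders are Wiberg bond orders in the IAO basis, at B3LYP-D3(BJ)/def2-SVP. Where along the path does each saddle point lie? The transition state is early in both members. And how far has each forming bond come? The two members are about the same in the mean share of their change in bond order that the two forming bonds have made, the share of its change in bond order that C8-C9 has made, the share of its change in bond order that S4-C7 has made and the synchronicity, all at the transition state.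

Where does the step end? The reaction energy in electronic energy between the separate, relaxed molecules of the two sides at ωB97M-V/def2-TZVP//B3LYP-D3(BJ)/def2-SVP in the gas phase for the (methoxycarbonyl)methyl member, -89.7 kcal/mol, is lower than that for the propyl member, -84.9 kcal/mol.

One question remains: what do the same two saddle points give with the method that supplied the geometries? The barrier in electronic energy above the separated molecules at B3LYP-D3(BJ)/def2-SVP in the gas phase for the propyl member, 4.0 kcal/mol, is higher than that for the (methoxycarbonyl)methyl member, 1.4 kcal/mol.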